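`CCO/[C:3]([C:8](C(F)(F)F)=[O:5])=[C:9](\C)[O:4][C:1](C)=O`

As drawn, the reacting atoms carry an ethoxy group on C3, a trifluoromethyl group on C8, a methyl group on C9 and a methyl group on the acyl carbon C1: `CCO/[C:3]([C:8](C(F)(F)F)=[O:5])=[C:9](\C)[O:4][C:1](C)=O>>CCO/[C:3](=[C:8](\C(F)(F)F)[O:5][C:1](C)=O)[C:9](C)=[O:4]`. As drawn, from left to right, this step is a 1,5-shift of an acyl group between the two oxygens of an enol ester of a 1,3-dicarbonyl compound.

In the reactant, C3 and C9 are joined by a double bond. C9 bears its methyl group and the ester oxygen O4, and O4 is bonded to C1, the carbonyl carbon of an acetyl group. C3 bears the ethoxy oxygen and C8. C8 is a ketone carbon, doubly bonded to O5 and joined to the trifluoromethyl group, so C3 carries a trifluoroacetyl group beside the ethoxy group. The two oxygens O4 and O5 are linked by the chain of C9, C3 and C8. C1 keeps its methyl group and its own carbonyl oxygen on both sides of the reaction.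

One bond breaks and one forms at C1: O4-C1 breaks and O5-C1 forms. Along the chain the double bonds change places: C3-C9 drops to a single bond, C8-C3 rises to a double bond, C9-O4 rises to a double bond and O5-C8 drops to a single bond. The ethoxy group stays on C3 and the trifluoromethyl group stays on C8.

What is new in the product is the acetyl ester at O5, on the carbon-carbon double bond between C3 and C8, and a methyl ketone at C9, with O4 as its carbonyl oxygen.

Both barriers are electronic energies in the gas phase, counted from the reactant at its lowest located minimum, on geometries from B3LYP-D3(BJ)/def2-SVP. Between M06-2X/def2-TZVP and ωB97M-V/def2-TZVP this step's barrier moves by -2.3 kcal/mol: from 20.9 kcal/mol to 18.6 kcal/mol. Its class, 208 steps computed alike, has a median of -2.2 kcal/mol for that change, with eight of ten from -2.6 kcal/mol to -1.7 kcal/mol: this step lies inside that span. The barrier at M06-2X/def2-TZVP with the class's median added came within 0.5 kcal/mol of the barrier at ωB97M-V/def2-TZVP in eight of ten or more of these steps: allow for as much on a next step of the class. For this step the sum is 18.7 kcal/mol and the barrier at ωB97M-V/def2-TZVP 18.6 kcal/mol: 0.1 kcal/mol apart, within the allowance; with nothing added the two barriers lie 2.3 kcal/mol apart; this step is one of the 208 steps counted.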